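`O=C[C:1]#[N+:5][S-:6].CC(C)(C)C(=O)[CH:7]=[CH2:3]`

A formyl group sits on C1, the carbon end of the chain C1, N5, S6, and a carbonyl group bearing a tert-butyl group sits on C7, whose neighbour C3 is a bare methylene end: `O=C[C:1]#[N+:5][S-:6].CC(C)(C)C(=O)[CH:7]=[CH2:3]>>CC(C)(C)C(=O)[C@@H:7]1[C:1](C=O)=[N:5][S:6][CH2:3]1`. As drawn, from left to right, this step is a 1,3-dipolar cycloaddition of a nitrile sulfide to an alkene.

Which bonds change as drawn? C1-C7 forms and S6-C3 forms. C7-C3 drops to a single bond. C1-N5 is drawn triple on the left and double on the right. The product holds a five-membered ring with sulfur and nitrogen side by side. The formyl group and the tert-butyl carbonyl group stay outside that ring, on neighbouring ring carbons.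

What barrier would one expect from these structures? The forecaster reasoned that both carbonyl groups withdraw electrons. That should leave both partners electron-poor and the orbital match less than ideal. The forecaster thought the barrier should therefore stay above that of a dipole paired with an electron-rich alkene. It also judged nitrile sulfides to be fragile, high-energy dipoles. Such a dipole should reach an early transition state with ease.

And the energy of the whole step? The forecaster argued that the dipole is so unstable that the step should be strongly exothermic.

How high is the saddle point?

The level is ωB97M-V/def2-TZVP//B3LYP-D3(BJ)/def2-SVP in the gas phase and the energies are given in electronic energy, unless something else is named; a barrier is counted from the separated molecules. The calculation gives a barrier of 4.7 kcal/mol in electronic energy above the separated molecules at ωB97M-V/def2-TZVP//B3LYP-D3(BJ)/def2-SVP in the gas phase. The blind forecast of 10.0 kcal/mol for the barrier in electronic energy above the separated molecules at ωB97M-V/def2-TZVP//B3LYP-D3(BJ)/def2-SVP in the gas phase came out 5.3 kcal/mol too high.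

What becomes of this number in the other kinds of energy? Zero-point energy gives a barrier of 6.2 kcal/mol in electronic energy with zero-point energy above the separated molecules at ωB97M-V/def2-TZVP//B3LYP-D3(BJ)/def2-SVP in the gas phase. The enthalpy of activation is the heat content of the saddle point minus that of the separated molecules, with zero-point and thermal energy included. Enthalpy gives a barrier of 5.5 kcal/mol in enthalpy above the separated molecules at ωB97M-V/def2-TZVP//B3LYP-D3(BJ)/def2-SVP in the gas phase. With free energy comes a barrier of 19.7 kcal/mol in free energy (harmonic, 1 atm) above the separated molecules at ωB97M-V/def2-TZVP//B3LYP-D3(BJ)/def2-SVP in the gas phase. Low modes treated after Grimme give a barrier of 20.0 kcal/mol in free energy (low modes after Grimme, 1 atm) above the separated molecules at ωB97M-V/def2-TZVP//B3LYP-D3(BJ)/def2-SVP in the gas phase.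

What does the standard state do? The other standard state gives a barrier of 17.8 kcal/mol in free energy (harmonic, 1 M) above the separated molecules at ωB97M-V/def2-TZVP//B3LYP-D3(BJ)/def2-SVP in the gas phase, and with the Grimme treatment a barrier of 18.1 kcal/mol in free energy (low modes after Grimme, 1 M) above the separated molecules at ωB97M-V/def2-TZVP//B3LYP-D3(BJ)/def2-SVP in the gas phase.

Where does the step lead? The two sides show a -59.4 kcal/mol reaction energy in electronic energy between the separate, relaxed molecules of the two sides at ωB97M-V/def2-TZVP//B3LYP-D3(BJ)/def2-SVP in the gas phase. The blind forecast of -45.0 kcal/mol for the reaction energy in electronic energy between the separate, relaxed molecules of the two sides at ωB97M-V/def2-TZVP//B3LYP-D3(BJ)/def2-SVP in the gas phase came out 14.4 kcal/mol too high. The path has a -44.3 kcal/mol reaction energy in electronic energy between the minima at the two ends of the path at ωB97M-V/def2-TZVP//B3LYP-D3(BJ)/def2-SVP in the gas phase. It also has a -33.2 kcal/mol reaction energy in electronic energy between the minima at the two ends of the path at B3LYP-D3(BJ)/def2-SVP in the gas phase.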